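`Clc1cccc(-c2cn[c:4]([N:8]=[N+:7]=[N-:1])[n:5]c2)c1`

One bond to make: N5-N1 forms, and that closes a new ring. Nothing breaks as drawn: every connection in the starting material is still there in the product. C4-N8 gains double-bond character in the same step.

Now the structures, so the labels stay straight when I come back to this. The reactant is `Clc1cccc(-c2cn[c:4]([N:8]=[N+:7]=[N-:1])[n:5]c2)c1`. Its core is a six-membered pyrimidine ring. C4 is the ring carbon between the two ring nitrogens, and N5 is one of those nitrogens; the other carries no label. The azide sits on C4 and runs as a chain of three nitrogens: N8 is attached to C4, N7 is the middle atom with the formal plus charge, and N1 is the free end with the formal minus charge. Across the ring from C4 is the carbon bearing the aryl group, a benzene ring with a chlorine meta to the link between the two rings. The two ring carbons on either side of that aryl-bearing carbon each carry a hydrogen.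

The product is `Clc1cccc(-c2cn[c:4]3[n:8][n:7][n:1][n:5]3c2)c1`, an isomer of the reactant, with nothing gained or lost. The azide chain has become part of a five-membered ring made of C4, N8, N7, N1 and N5: one carbon and four nitrogens. This new ring shares the C4-N5 edge with the pyrimidine ring, which stays six-membered, giving a fused bicycle. N5 now has three ring neighbours, and the formal charges of the azide are gone. The unlabelled ring nitrogen stays where it was, next to C4. The chlorophenyl group stays on its carbon in the six-membered ring, across from C4, with its chlorine unchanged.

38 reactions that we have computed ourselves make up a card of this reaction's class: each, as drawn, an azide-tetrazole ring closure, each with a path that joins its two ends; all of them start from a 2-azidopyrimidine with a group at position 5. Energies are electronic energies at ωB97M-V/def2-TZVP//B3LYP-D3(BJ)/def2-SVP in the gas phase; a barrier counts from the minimum at the reactant end of the path. The card's barriers have a median of 24.2 kcal/mol; eight of ten lie between 23.9 kcal/mol and 24.5 kcal/mol. The card's test on itself: each member is left out in turn and given the median of the others; the mean absolute error is 0.2 kcal/mol, and 100% of the estimates lie within two kcal/mol. Left out in its turn, this reaction is given 24.2 kcal/mol. The calculation gives a barrier of 24.1 kcal/mol. This barrier lies inside the span in which eight of ten of the card's barriers lie. The estimate came out 0.1 kcal/mol too high, a miss about as large as the card's mean error of 0.2 kcal/mol. At the saddle point, for N5-N1 eight of ten of the card's reactions have 1.93 Å to 1.94 Å, the card estimates 1.93 Å, and the calculation gives 1.93 Å. As judged by how far its bonds have changed, the saddle point is early.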